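Exam question: how high is the barrier of the step below, and how far does that number differ from one level of theory to another?

The step is `NC(=O)[C:5](/[CH:1]=[CH:9]/CCC[CH:8]=[CH2:7])=[CH2:2]>>NC(=O)[C:5]1=[CH:1][C@@H:9]2CCC[C@H:8]2[CH2:7][CH2:2]1`. On the left, C5 carries the amide group and is doubly bonded to the methylene end C2; it is singly bonded to C1, which is doubly bonded to C9. C9 bears a chain of three methylene groups that ends at C8, and C8 is doubly bonded to the terminal methylene carbon C7. C2 and C7 carry only hydrogens. Two bonds form, C9-C8 and C2-C7. C1-C5 rises to a double bond, and C9-C1, C5-C2 and C8-C7 each drop to a single bond. The chain stays in place, so the product as drawn holds a six-membered ring fused to a five-membered ring, with the amide group on a ring alkene carbon. As drawn, from left to right, this step is an intramolecular Diels-Alder reaction.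

The answer needs the saddle point between these two minima. It was optimised at B3LYP-D3(BJ)/def2-SVP, as were the minima on both sides, and at that saddle point the ring fusion is trans. Every other level below is a single point on those geometries. What follows is electronic energy at B3LYP-D3(BJ)/def2-SVP in the gas phase, with each barrier counted from the reactant at its lowest located minimum, wherever nothing else is named.

How high is the barrier at the level of the geometry? The calculation gives a barrier that comes to 19.5 kcal/mol in electronic energy above the reactant at its lowest located minimum at B3LYP-D3(BJ)/def2-SVP in the gas phase. For the step as a whole, it arrives at a reaction energy that comes to -35.4 kcal/mol in electronic energy between the reactant and the product, each at its lowest located minimum at B3LYP-D3(BJ)/def2-SVP in the gas phase.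

What do the single points make of the same structures? The first single point yields a barrier that comes to 18.7 kcal/mol in electronic energy above the reactant at its lowest located minimum at PBE0-D3(BJ)/def2-TZVP//B3LYP-D3(BJ)/def2-SVP in the gas phase. Beside it stands a reaction energy that comes to -41.5 kcal/mol in electronic energy between the reactant and the product, each at its lowest located minimum at PBE0-D3(BJ)/def2-TZVP//B3LYP-D3(BJ)/def2-SVP in the gas phase. With B3LYP-D3(BJ)/def2-SVP as the reference, PBE0-D3(BJ)/def2-TZVP//B3LYP-D3(BJ)/def2-SVP moves the barrier, counted from the reactant at its lowest located minimum, by no more than 0.8 kcal/mol, in electronic energy in the gas phase: the two values count as about the same.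

Two levels remain, taken one functional after the other. The second single point yields a barrier that comes to 24.3 kcal/mol in electronic energy above the reactant at its lowest located minimum at ωB97M-V/def2-TZVP//B3LYP-D3(BJ)/def2-SVP in the gas phase. Beside it stands a reaction energy that comes to -38.2 kcal/mol in electronic energy between the reactant and the product, each at its lowest located minimum at ωB97M-V/def2-TZVP//B3LYP-D3(BJ)/def2-SVP in the gas phase. With B3LYP-D3(BJ)/def2-SVP as the reference, ωB97M-V/def2-TZVP//B3LYP-D3(BJ)/def2-SVP gives a barrier, counted from the reactant at its lowest located minimum, that is 4.8 kcal/mol higher, in electronic energy in the gas phase.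

The third single point yields a barrier that comes to 25.4 kcal/mol in electronic energy above the reactant at its lowest located minimum at ωB97X-D/def2-TZVP//B3LYP-D3(BJ)/def2-SVP in the gas phase. Beside it stands a reaction energy that comes to -38.0 kcal/mol in electronic energy between the reactant and the product, each at its lowest located minimum at ωB97X-D/def2-TZVP//B3LYP-D3(BJ)/def2-SVP in the gas phase. With B3LYP-D3(BJ)/def2-SVP as the reference, ωB97X-D/def2-TZVP//B3LYP-D3(BJ)/def2-SVP gives a barrier, counted from the reactant at its lowest located minimum, that is 5.9 kcal/mol higher, in electronic energy in the gas phase.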